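`C[C@:3]1(c2ccccc2Cl)[CH2:5][C:8](=O)[O:9]1`

A methyl group and a chlorophenyl group sit on C3 of the reactant, and a carbonyl oxygen sits on C8, in the reaction `C[C@:3]1(c2ccccc2Cl)[CH2:5][C:8](=O)[O:9]1>>C[C:3](c1ccccc1Cl)=[CH2:5].O=[C:8]=[O:9]`. The step drawn here, read from left to right, is a loss of carbon dioxide from a beta-lactone ([2+2] cycloreversion to an alkene).

The reactant, `C[C@:3]1(c2ccccc2Cl)[CH2:5][C:8](=O)[O:9]1`, is a beta-lactone. Its four-membered ring holds three carbons and one oxygen, joined in the sequence C3, C5, C8, O9 and back to C3. C3 is a fully substituted ring carbon: it bears the methyl group, the aryl group, the ring oxygen O9 and the ring carbon C5, and it carries no hydrogen. It is a stereocentre, drawn here in a single configuration. On the aryl group, the chlorine stands on the aromatic carbon next to the one bonded to C3. C5 is a methylene group between C3 and C8, with two hydrogens and no other substituent. C8 is the carbonyl carbon of the cyclic ester, singly bonded to C5 and O9. O9 links C8 to C3.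

Two ring bonds break in this step, C5-C8 and C3-O9, and the ring opens into two molecules. The methyl group, the aromatic ring and its chlorine stand outside the bonds that change. The products are the alkene `[CH2:5]=[C:3](C)c1ccccc1Cl` and `O=[C:8]=[O:9]`. In the alkene, C5-C3 rises to a double bond: C3 now bears that double bond with its methyl and aryl groups and is a stereocentre no longer, and C5 is a terminal methylene carbon. In the small molecule, O9-C8 rises to a double bond, and C8 now bears two double bonds to oxygen.

In this class one molecule passes through the saddle point; level, geometries and harmonic frequencies: B3LYP-D3(BJ)/def2-SVP; an ideal gas, 298.15 K, 1 atm; barriers count from the reactant at its lowest located minimum. Added here are the changes in zero-point energy and thermal enthalpy and the entropy term, which is minus the temperature times the change in entropy. 35.5 kcal/mol in electronic energy, 31.8 kcal/mol in free energy: a correction of -3.7 kcal/mol. By itself the entropy term is -1.5 kcal/mol: on one molecule's way to the saddle point, translation and nearly all rotation stay as they were. 170 reactions counted for the class: a median correction of -2.9 kcal/mol, four in five between -3.4 kcal/mol and -2.3 kcal/mol; here it lies under that range. Taking 2.9 kcal/mol off the electronic barrier of each of these reactions gave the one in free energy to within 0.6 kcal/mol in at least four cases in five: the margin to keep. 35.5 kcal/mol less 2.9 kcal/mol leaves 32.6 kcal/mol; computed: 31.8 kcal/mol; the gap, 0.8 kcal/mol, lies outside the margin.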